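Start with the ring as drawn in `[H]/N=[C:4]1\[C:6](=O)N[C:9](=O)[N:8]1C`. It is a five-membered ring. C4 carries an exocyclic imine group and sits between C6 and N8. C6 is a carbonyl carbon, joined on its other side to the ring nitrogen that bears a hydrogen. That same nitrogen is joined to C9, the second carbonyl carbon, and C9 is joined to N8, which carries a methyl group.

The products are `C[N:8]=[C:4]=N` and `O=[c:6]1[nH][c:9]1=O`. The fragment made of N8 and C4 leaves with its methyl group and its imine nitrogen. The two carbonyl carbons and the nitrogen between them stay as a three-membered ring. To get there, C6-C4 breaks, N8-C9 breaks, and C9-C6 forms. The reacting atoms C4, C6, C9 and N8 make up a ring of four atoms at the transition state.

That leaves several things open. Where do the atoms stand at the start of the stretch in which the bonds change, and what is the energy there? Do the two breaking bonds go at once or one after the other? Where on the path does the transition state lie? How high is the barrier?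

Two conventions are needed for the numbers: what follows is electronic energy at B3LYP-D3(BJ)/def2-SVP in the gas phase wherever nothing else is named, with each barrier counted from the minimum at the reactant end of the path. Also, by bond order is meant the Wiberg bond order in the IAO basis.

Look at the start of the stretch, and there at the distance between the two carbonyl carbons and at the two ring bonds that hold the departing fragment. In the calculation, 2% into the stretch of the path in which the bonds change, the electronic energy at B3LYP-D3(BJ)/def2-SVP in the gas phase stands at 40.3 kcal/mol above the minimum at the reactant end of the path; C9-C6 is 2.14 Å long (bond order 0.03), C6-C4 is 1.65 Å long (0.84), N8-C9 is 1.40 Å long (1.03).

The next thing to watch is which of the two links to the departing fragment is still in place, and what the contact between the carbonyl carbons has become. For that, take a point further along. There, 76% into that stretch the energy stands at 118.2 kcal/mol; C9-C6 is 1.56 Å long (bond order 0.79), C6-C4 is 2.63 Å long (0.02), N8-C9 is 1.65 Å long (0.56).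

How does the transition state sit relative to these points? In the computed path, the transition state comes at 66% of the stretch of the path in which the bonds change. Measured on the bonds themselves, judged by how far the bond changes have come, the transition state is late.

What about the two breaking bonds at that saddle point? The optimised structure indicates that at the transition state, C6-C4 is further along than N8-C9.

Is there a resting place anywhere between the two ends? On this, the path runs in one stage.

Now the height of the climb. The calculation gives a barrier of 123.0 kcal/mol in electronic energy above the minimum at the reactant end of the path at B3LYP-D3(BJ)/def2-SVP in the gas phase. A single-point energy on the same geometries yields a barrier of 122.9 kcal/mol in electronic energy above the minimum at the reactant end of the path at ωB97M-V/def2-TZVP//B3LYP-D3(BJ)/def2-SVP in the gas phase.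

The remaining question is the sequence of the two ring openings, and here along the path C6-C4 changes before N8-C9.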